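Let us put the reaction on the board: `Cl[C:7]([CH:4]=[CH2:1])=[CH2:2].FC(F)[CH:3]=[O:8]>>FC(F)[C@@H:3]1[CH2:2][C:7](Cl)=[CH:4][CH2:1][O:8]1`. On the diene `[CH2:1]=[CH:4][C:7](=[CH2:2])Cl` a chlorine sits on C7, which is bonded to C2 and C4, and C1 and C2 are the two methylene ends. The aldehyde `[O:8]=[CH:3]C(F)F` has C3 doubly bonded to O8, and the difluoromethyl group sits on C3. We swap that one group for 2-chlorophenyl, which gives `[O:8]=[CH:3]c1ccccc1Cl`, and we leave everything else alone. The change stands directly on C3, an atom that gains a bond. Now we read the drawing. C2-C3 forms and C1-O8 forms, which closes the six-membered ring of the product `FC(F)[C@@H:3]1[CH2:2][C:7](Cl)=[CH:4][CH2:1][O:8]1`. C3-O8 drops to a single bond, C2-C7 and C4-C1 drop to single bonds, and C7-C4 rises to a double bond. The chlorine stays on C7 throughout.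

What should the swap do to the barrier? The forecaster reasoned that the diene would be the electron-rich side and the aldehyde the electron-poor side. It reasoned that anything making the carbonyl carbon more electrophilic should lower the barrier. It expected the difluoromethyl group to pull density from C3, with no conjugation to give up. It reasoned that the 2-chlorophenyl group would start out conjugated with the carbonyl and would have to sacrifice part of that conjugation on the way to a tetrahedral C3. The forecaster concluded that the difluoromethyl member would have the lower barrier, and it guessed how wide the gap would be.

Unless something else is named, barriers are counted from the separated molecules and given in electronic energy, in the gas phase, at ωB97M-V/def2-TZVP//B3LYP-D3(BJ)/def2-SVP. Each member's transition state is the exo one; the endo paths are not compared here. The blind forecast that the difluoromethyl member would have the lower barrier holds: the barrier in electronic energy above the separated molecules at ωB97M-V/def2-TZVP//B3LYP-D3(BJ)/def2-SVP in the gas phase for the difluoromethyl member, 18.8 kcal/mol, is lower than that for the 2-chlorophenyl member, 24.2 kcal/mol. On the width of the gap, the blind forecast of 4.0 kcal/mol for the gap by which the difluoromethyl member would lie below the other, both barriers taken in electronic energy above the separated molecules at ωB97M-V/def2-TZVP//B3LYP-D3(BJ)/def2-SVP in the gas phase, came out 1.4 kcal/mol too small, which counts as a hit. Put as one difference, the barrier in electronic energy above the separated molecules at ωB97M-V/def2-TZVP//B3LYP-D3(BJ)/def2-SVP in the gas phase of the difluoromethyl member lies 5.4 kcal/mol below that of the 2-chlorophenyl member.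

We turn to the transition states and take the bonds one at a time. Bond orders are Wiberg bond orders in the IAO basis, at B3LYP-D3(BJ)/def2-SVP. The varied group sits on C3. The bond to ask about next is C2-C3, the one that forms on that very atom. C2-C3 at the transition state of the difluoromethyl member, 2.05 Å, is shorter than that bond at the transition state of the 2-chlorophenyl member, 2.11 Å. For the distance this bond has travelled in bond order, the share of its change in bond order that C2-C3 has made at the transition state of the 2-chlorophenyl member, 45%, and that at the transition state of the difluoromethyl member, 46%, are about the same.

O8 is bonded to C3, one bond away from the varied group, and it is the atom that reaches for C1. We look at C1-O8 now. C1-O8 at the transition state of the 2-chlorophenyl member, 1.96 Å, is shorter than that bond at the transition state of the difluoromethyl member, 2.11 Å, and the share of its change in bond order that C1-O8 has made at the transition state of the difluoromethyl member, 31%, is smaller than that at the transition state of the 2-chlorophenyl member, 41%. Looking inside one member, at the transition state of the difluoromethyl member, C1-O8 is less advanced than C2-C3.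

Where does each saddle point stand on its path? Here the transition state of the difluoromethyl member is early, and the transition state of the 2-chlorophenyl member is central. At the product end of the path, the reaction energy in electronic energy between the separate, relaxed molecules of the two sides at ωB97M-V/def2-TZVP//B3LYP-D3(BJ)/def2-SVP in the gas phase for the 2-chlorophenyl member, -27.6 kcal/mol, is higher than that for the difluoromethyl member, -34.6 kcal/mol. We also have a second pair of barriers, and the barrier in electronic energy above the separated molecules at B3LYP-D3(BJ)/def2-SVP in the gas phase for the difluoromethyl member, 12.2 kcal/mol, is lower than that for the 2-chlorophenyl member, 18.9 kcal/mol.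

Does the C2-C3 distance at the transition state go along with the barrier here?

In this pair the lower barrier in electronic energy above the separated molecules at ωB97M-V/def2-TZVP//B3LYP-D3(BJ)/def2-SVP in the gas phase goes with the shorter C2-C3 distance at the transition state.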